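Put yourself where the forecaster stood. It could see the two structures, the bonds that change, the level and the medium, and it could see no number of the calculation. You have the same view of the step, with its reacting atoms labelled: `C/[N:1]=[N+:6](\C)[N-:5]c1cccc(F)c1.Cl[C:4]#[CH:2]>>C[N:1]1[N:6](C)[N:5](c2cccc(F)c2)[C:4](Cl)=[CH:2]1`. As drawn, from left to right, this step is a 1,3-dipolar cycloaddition of an azimine to an alkyne. Partner A is `C/[N:1]=[N+:6](\C)[N-:5]c1cccc(F)c1`, which bears N1, N5 and N6, and partner B is `[CH:2]#[C:4]Cl`, which bears C2 and C4.

What can you read off the drawing? N1 bears a methyl group, N6 bears the other methyl group and the formal positive charge, and N5 bears the fluorophenyl ring and the formal negative charge. On the alkyne, C4 bears the chlorine and C2 bears the hydrogen. Two bonds form, N1-C2 and N5-C4, and a five-membered ring closes.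

What would you make of that? The forecaster reasoned that partner A should act as the nucleophile. It reasoned that the fluorophenyl ring should spread part of the negative charge on N5. It argued that the chlorine should make C4 the richer carbon and leave C2 as the better electrophilic end, though it was probably mistaken about which carbon is richer, since chlorine draws σ density from C4 and gives π density to C2. It concluded that N1-C2 should be the shorter of the two forming bonds at the transition state. It judged that the triple bond would be only partly rehybridized at that point, and that the transition state would be central. The forecaster thought that a reactive dipole and an open alkyne would keep the electronic cost down. It reasoned that the entropic cost of joining two molecules would lift the free-energy barrier above the electronic one.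

Now to the calculation, and first to the shape of the path. The path has a single stage. How long are the forming bonds? For the first of them the optimised structures give N1-C2 at 1.40 Å at the product end of the path and N1-C2 at 2.05 Å at the transition state. The forecast of 2.15 Å for N1-C2 came out 0.10 Å too long, which counts as a hit. The partner bond has N5-C4 at 1.44 Å at the product end of the path and N5-C4 at 2.31 Å at the transition state. The forecast of 2.35 Å for N5-C4 came out 0.04 Å too long, which counts as a hit.

How far have the bonds come? By bond order is meant the Wiberg bond order in the IAO basis, by charge the IAO charge, at B3LYP-D3(BJ)/def2-SVP. The computed structure has a bond order of 0.38 for N1-C2 at the transition state and a bond order of 0.25 for N5-C4. Alongside them the same structure has a bond order of 2.43 for C2-C4, a bond order of 1.28 for N1-N6 and a bond order of 1.30 for N6-N5. Measure the forming bonds against their end point: N1-C2 has covered 34% of the way to its product bond order, and N5-C4 has covered 24% of the way to its product bond order. The two forming bonds have made 29% of their change in bond order on average. The blind forecast that the transition state would be central does not hold: this is an early transition state.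

That leaves the energy, so you need the convention. Unless something else is named, an energy here is a free energy (low modes after Grimme, 1 atm) at ωB97M-V/def2-TZVP on geometries from B3LYP-D3(BJ)/def2-SVP in the gas phase, and a barrier is counted from the separated molecules. The whole step comes with a reaction energy of -45.0 kcal/mol in free energy (low modes after Grimme, 1 atm) between the separate, relaxed molecules of the two sides at ωB97M-V/def2-TZVP//B3LYP-D3(BJ)/def2-SVP in the gas phase. What does it cost to bend each molecule into shape? Partner A needs 12.7 kcal/mol of electronic energy to distort partner A into its transition-state shape at B3LYP-D3(BJ)/def2-SVP in the gas phase. Partner B needs 12.8 kcal/mol of electronic energy to distort partner B into its transition-state shape at B3LYP-D3(BJ)/def2-SVP in the gas phase. Against these the calculation sets an electronic interaction energy of -13.7 kcal/mol between the two distorted partners at the transition state at B3LYP-D3(BJ)/def2-SVP in the gas phase. The electronic climb comes out as an 11.7 kcal/mol barrier in electronic energy above the separated molecules at B3LYP-D3(BJ)/def2-SVP in the gas phase. And how high is the climb in free energy? The calculation arrives at a 28.3 kcal/mol barrier in free energy (low modes after Grimme, 1 atm) above the separated molecules at ωB97M-V/def2-TZVP//B3LYP-D3(BJ)/def2-SVP in the gas phase. The blind forecast of 25.0 kcal/mol for the barrier in free energy (low modes after Grimme, 1 atm) above the separated molecules at ωB97M-V/def2-TZVP//B3LYP-D3(BJ)/def2-SVP in the gas phase came out 3.3 kcal/mol too low.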